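`C1CC1[CH2:4][CH2:2][O:1][CH:7]=[O:8]`

What stays the same in both reactions is the reacting core. C4 carries H4 and is bonded to C2, C2 carries O1, O1 carries C7, and C7 carries O8 as its carbonyl oxygen. I write out the cyclopropyl case: `C1CC1[CH2:4][CH2:2][O:1][CH:7]=[O:8]>>[OH:8][CH:7]=[O:1].C1CC1[CH:4]=[CH2:2]`. Now I read off the changes. H4-O8 forms. H4-C4 breaks. C2-O1 breaks. C4-C2 rises to a double bond. O1-C7 rises to a double bond, and C7-O8 drops to a single bond. At the transition state, the reacting atoms form a ring of six atoms.

The other reactant is `COC(=O)c1ccc([CH2:4][CH2:2][O:1][CH:7]=[O:8])cc1`. One thing differs: the group on C4, cyclopropyl in one member and 4-(methoxycarbonyl)phenyl in the other. C4 is itself a reacting atom. It loses H4, so the group sits directly on an atom that loses a bond. What does that do to the barrier? How far has each bond come at each transition state?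

Energies come first. Barriers are counted from the reactant at its lowest located minimum; unless something else is named they are given in electronic energy, in the gas phase, at ωB97M-V/def2-TZVP//B3LYP-D3(BJ)/def2-SVP. Now the barrier itself. Going from the 4-(methoxycarbonyl)phenyl member to the cyclopropyl member raises the barrier in electronic energy above the reactant at its lowest located minimum at ωB97M-V/def2-TZVP//B3LYP-D3(BJ)/def2-SVP in the gas phase by 4.4 kcal/mol, from 49.8 kcal/mol to 54.2 kcal/mol.

Next I look inside the two transition states. By bond order is meant the Wiberg bond order in the IAO basis, by charge the IAO charge, at B3LYP-D3(BJ)/def2-SVP. The transition state is central in both members.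

I start at C4, where the group sits. How far has H4-C4 come in each member? H4-C4 stands at 58% of its change in bond order at the transition state of the 4-(methoxycarbonyl)phenyl member, and H4-C4 stands at 53% of its change in bond order at the transition state of the cyclopropyl member.

Then C2-O1, at the atom next to C4. The share of its change in bond order that C2-O1 has made at the transition state of the cyclopropyl member, 60%, is larger than that at the transition state of the 4-(methoxycarbonyl)phenyl member, 52%.

Then H4-O8, the new bond. The share of its change in bond order that H4-O8 has made at the transition state of the 4-(methoxycarbonyl)phenyl member, 52%, is larger than that at the transition state of the cyclopropyl member, 45%.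

I stay with the 4-(methoxycarbonyl)phenyl member and set these two bonds side by side. C2-O1 and H4-O8 are about equally far along at the transition state of the 4-(methoxycarbonyl)phenyl member.

What about charge? I go back to C4. The charge on C4 at the transition state of the 4-(methoxycarbonyl)phenyl member, -0.34 e, is more negative than that at the transition state of the cyclopropyl member, -0.31 e. On O1, the oxygen leaving C2, the charge on O1 at the transition state of the 4-(methoxycarbonyl)phenyl member, -0.42 e, is more positive than that at the transition state of the cyclopropyl member, -0.45 e. That leaves H4 and C2 to check. The two members are about the same in the charge on H4 and the charge on C2, all at the transition state.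

Where does the step end? The reaction energy in electronic energy between the separate, relaxed molecules of the two sides at ωB97M-V/def2-TZVP//B3LYP-D3(BJ)/def2-SVP in the gas phase for the 4-(methoxycarbonyl)phenyl member, 16.2 kcal/mol, and that for the cyclopropyl member, 16.8 kcal/mol, are about the same.

One last look, at the method that made the geometries. The barrier in electronic energy above the reactant at its lowest located minimum at B3LYP-D3(BJ)/def2-SVP in the gas phase for the 4-(methoxycarbonyl)phenyl member, 45.1 kcal/mol, is lower than that for the cyclopropyl member, 50.3 kcal/mol.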